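Question: for the cycloaddition `FC(F)(F)/[CH:3]=[CH:6]/[CH:2]=[CH2:9].C[C:4]([N+](=O)[O-])=[CH2:5]>>C[C@@:4]1([N+](=O)[O-])[C@@H:3](C(F)(F)F)[CH:6]=[CH:2][CH2:9][CH2:5]1`, what does "the barrier" mean, and which numbers answer to that name?

Two bonds have to be made: C9-C5 forms and C3-C4 forms. Within the diene `FC(F)(F)/[CH:3]=[CH:6]/[CH:2]=[CH2:9]`, C9-C2 drops to a single bond and C6-C3 drops to a single bond, while C2-C6 rises to a double bond. In the nitroalkene `C[C:4]([N+](=O)[O-])=[CH2:5]`, C5-C4 drops to a single bond. C3 carries the trifluoromethyl group; C4 carries the methyl and the nitro group. The reacting atoms form a ring of six at the transition state, and its shape is exo. The product is `C[C@]1([N+](=O)[O-])CCC=C[C@@H]1C(F)(F)F`. How high does this one saddle point stand, and how does the answer depend on the kind of energy and on the level of theory?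

A convention comes before any value: unless something else is named, an energy here is an electronic energy at ωB97M-V/def2-TZVP on geometries from B3LYP-D3(BJ)/def2-SVP in the gas phase, and a barrier is counted from the separated molecules. On that footing the calculation finds a 19.1 kcal/mol barrier in electronic energy above the separated molecules at ωB97M-V/def2-TZVP//B3LYP-D3(BJ)/def2-SVP in the gas phase.

Now the kind of energy, one kind at a time. With the vibrational ground state included, the same saddle point shows a 21.0 kcal/mol barrier in electronic energy with zero-point energy above the separated molecules at ωB97M-V/def2-TZVP//B3LYP-D3(BJ)/def2-SVP in the gas phase. The thermal terms then lead to a 20.2 kcal/mol barrier in enthalpy above the separated molecules at ωB97M-V/def2-TZVP//B3LYP-D3(BJ)/def2-SVP in the gas phase. The next kind is a 35.2 kcal/mol barrier in free energy (harmonic, 1 atm) above the separated molecules at ωB97M-V/def2-TZVP//B3LYP-D3(BJ)/def2-SVP in the gas phase. As for the size of that move, going from electronic energy to free energy (harmonic, 1 atm) at B3LYP-D3(BJ)/def2-SVP in the gas phase raises the barrier, counted from the separated molecules, by 16.0 kcal/mol. What does the standard state do? Its change gives a 33.3 kcal/mol barrier in free energy (harmonic, 1 M) above the separated molecules at ωB97M-V/def2-TZVP//B3LYP-D3(BJ)/def2-SVP in the gas phase.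

The treatment of low modes after Grimme places the entropy of every vibration between that of a harmonic oscillator and that of a free rotor, nearer to the rotor the softer the vibration is, while zero-point energy and enthalpy stay harmonic. Under this treatment the computed value is a 35.5 kcal/mol barrier in free energy (low modes after Grimme, 1 atm) above the separated molecules at ωB97M-V/def2-TZVP//B3LYP-D3(BJ)/def2-SVP in the gas phase. At the other standard state it is a 33.6 kcal/mol barrier in free energy (low modes after Grimme, 1 M) above the separated molecules at ωB97M-V/def2-TZVP//B3LYP-D3(BJ)/def2-SVP in the gas phase.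

Last, the level of theory, with the geometries left untouched. Side by side, the barrier in electronic energy above the separated molecules in the gas phase, always with the saddle point and the minima on both sides as optimised at B3LYP-D3(BJ)/def2-SVP, comes to 10.7 kcal/mol at B3LYP-D3(BJ)/def2-SVP, 18.0 kcal/mol at M06-2X/def2-TZVP, 13.8 kcal/mol at PBE0-D3(BJ)/def2-TZVP, 20.2 kcal/mol at ωB97X-D/def2-TZVP and 19.1 kcal/mol at ωB97M-V/def2-TZVP. Each shift is counted against the level of the geometry itself. For one functional, set against B3LYP-D3(BJ)/def2-SVP, PBE0-D3(BJ)/def2-TZVP//B3LYP-D3(BJ)/def2-SVP raises the barrier, counted from the separated molecules, by 3.1 kcal/mol, both in electronic energy in the gas phase. For another, set against B3LYP-D3(BJ)/def2-SVP, M06-2X/def2-TZVP//B3LYP-D3(BJ)/def2-SVP raises the barrier, counted from the separated molecules, by 7.3 kcal/mol, both in electronic energy in the gas phase. For a third, set against B3LYP-D3(BJ)/def2-SVP, ωB97X-D/def2-TZVP//B3LYP-D3(BJ)/def2-SVP raises the barrier, counted from the separated molecules, by 9.5 kcal/mol, both in electronic energy in the gas phase.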